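`O=C(C(F)(F)F)[C:12]1=[CH:13][CH:1]=[CH:9][CH2:5][CH2:4]1.N#C/[CH:2]=[CH:11]\C#N`

What happens, atom by atom, in the step drawn here?

On the left, a trifluoroacetyl group sits on the ring carbon C12, next to the methylene carbon C4, and one cyano group sits on each of the alkene carbons C2 and C11: `O=C(C(F)(F)F)[C:12]1=[CH:13][CH:1]=[CH:9][CH2:5][CH2:4]1.N#C/[CH:2]=[CH:11]\C#N>>O=C(C(F)(F)F)[c:12]1[cH:13][cH:1][cH:9][cH:5][cH:4]1.N#C[CH2:2][CH2:11]C#N`.

As drawn, from left to right, this step is a transfer of two hydrogens from a dihydroarene to an alkene, drawn as one step.

The ketone `O=C([C:12]1=[CH:13][CH:1]=[CH:9][CH2:5][CH2:4]1)C(F)(F)F` has a six-membered carbon ring with two drawn double bonds, and its carbonyl carbon carries a trifluoromethyl group. Reading round the ring from C12, the atoms are C13, C1, C9, C5 and C4, with the double bonds at C12-C13 and C1-C9. Its partner `N#C/[CH:2]=[CH:11]\C#N` is maleonitrile, the cis dinitrile of ethene, with one hydrogen on each of C2 and C11. On the right stand the phenyl ketone `O=C([c:12]1[cH:13][cH:1][cH:9][cH:5][cH:4]1)C(F)(F)F`, whose ring is a benzene ring, and the saturated dinitrile `N#C[CH2:2][CH2:11]C#N`, succinonitrile. H5 passes from C5 to C2, and H4 passes from C4 to C11. The two bonds that form are H5-C2 and H4-C11; the two that break are H5-C5 and C4-H4. C5 and C4 each go from two hydrogens to one, and C2 and C11 each go from one hydrogen to two. C2-C11 drops to a single bond. C5-C4, C5-C9, C4-C12 and C13-C1 gain double-bond character in the benzene ring of the product. The former double bonds C12-C13 and C1-C9 become bonds of that same benzene ring.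

One set of geometries, optimised at B3LYP-D3(BJ)/def2-SVP, serves both levels; the energies are electronic, in the gas phase; reaction energies are differences between the separate, relaxed molecules of the two sides. This step's reaction energy reads -37.4 kcal/mol at M06-2X/def2-TZVP and -37.2 kcal/mol at ωB97M-V/def2-TZVP; that is a shift of +0.2 kcal/mol. In this class, with 42 steps counted, the median shift is +0.6 kcal/mol and eight of ten fall between +0.4 kcal/mol and +0.8 kcal/mol; among those counted, this step lies under that span. On a further step of the class, the class's rule gives that step's reaction energy at ωB97M-V/def2-TZVP as the one at M06-2X/def2-TZVP plus 0.6 kcal/mol, with a margin of 0.2 kcal/mol (how far that span reaches from its median); it is the shift's spread that the margin measures: how near either level comes to the true value is another matter. This step by the rule: -37.4 kcal/mol plus 0.6 kcal/mol comes to -36.8 kcal/mol; at ωB97M-V/def2-TZVP the calculation gives -37.2 kcal/mol; the two values lie 0.4 kcal/mol apart, outside the margin.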